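`[CH:8]#[CH:4].c1cncc([S:5][OH:3])c1>>c1cncc([S@:5]([CH:4]=[CH2:8])=[O:3])c1`

`[CH:8]#[CH:4].COc1cccc([S:5][OH:3])c1>>COc1cccc([S@@:5]([CH:4]=[CH2:8])=[O:3])c1`

The pair shown is made of two reactions of a single class: each time, from left to right as drawn, a syn addition of a sulfenic acid to an alkyne over five centres, giving the vinyl sulfoxide.

The 3-pyridyl member and the 3-methoxyphenyl member share one left-hand component, the alkyne, in which C8 and C4 are joined by a triple bond and each carries one hydrogen. The other left-hand component, in each member, is a sulfenic acid: S5 is bonded to an aromatic ring and to O3, and O3 carries H3. The right-hand side of each reaction is a single molecule, a vinyl sulfoxide, in which S5 bears the ring, O3 and C4. The right-hand side has two bonds that the left-hand side lacks: C4-S5 and C8-H3. O3-H3 is gone. C8-C4 is drawn as a triple bond on the left and as a double bond on the right, and the sulfur-oxygen bond is drawn single on the left and double on the right. The changed group is the ring on S5, a 3-pyridyl ring in the 3-pyridyl member and a 3-methoxyphenyl ring in the 3-methoxyphenyl member. On both sides it is bonded directly to S5, an atom whose bonds change. In the 3-pyridyl member, one ring carbon separates the ring nitrogen from the carbon bearing S5; in the 3-methoxyphenyl member, one ring carbon separates the carbon bearing the methoxy group from the carbon bearing S5.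

Which member has the lower, that is the more negative, reaction energy is said only for differences above 1.0 kcal/mol; both reaction energies are defined alike: the difference between the separate, relaxed molecules of the two sides, with the left-hand side subtracted; neither the kind of energy nor the level changes: each number is an electronic reaction energy at B3LYP-D3(BJ)/def2-SVP; reactants and products keep their gas-phase structures, and the solvent model is applied to these in a single-point calculation.

Taken in the gas phase, the reaction energy is -25.9 kcal/mol in the 3-pyridyl member's case and -27.1 kcal/mol in the 3-methoxyphenyl member's; the difference comes to 1.2 kcal/mol, and the lower value belongs to the 3-methoxyphenyl member.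

In a conductor-like polarizable continuum model of toluene the 3-pyridyl member shows a reaction energy of -24.7 kcal/mol, the 3-methoxyphenyl member one of -25.8 kcal/mol; the difference comes to 1.1 kcal/mol, and the lower value belongs to the 3-methoxyphenyl member.

On paper, the 3-methoxyphenyl member's reaction forwards and the 3-pyridyl member's backwards add up to an exchange, whose energy is the 3-methoxyphenyl member's reaction energy less the 3-pyridyl member's.

Between the gas phase and the conductor-like model of toluene the shifts in reaction energy are +1.2 kcal/mol for the 3-pyridyl member, +1.3 kcal/mol for the 3-methoxyphenyl member; the difference between the two changes by 0.1 kcal/mol, from -1.2 kcal/mol to -1.1 kcal/mol.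

For this class the count runs over 279 pairs, which draw on 200 reactions: signs aside, the median is 0.6 kcal/mol for a reaction energy's shift and 0.3 kcal/mol for a difference's change, and 0.5 kcal/mol bounds the change in eight pairs out of ten; for the 191 pairs that can be ranked in the gas phase, the ranking in the conductor-like model of toluene is the same in 181, reversed in none and too close to call in 10; this pair was itself counted for the class.

Given a further pair from this class, take the difference as it stands in the gas phase and use that value in the conductor-like model of toluene: eight pairs out of ten stay within 0.5 kcal/mol; the lower member stays the lower in 181 of 191 pairs that can be ranked; single reaction energies are shifted at least twice as much, 0.6 kcal/mol against 0.3 kcal/mol in the median; the accuracy of the continuum model is not what these counts test.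

For this pair the rule is off by 0.1 kcal/mol, a miss within the 0.5 kcal/mol that covers eight pairs in ten; and the 3-methoxyphenyl member keeps the lower reaction energy from the gas phase to the conductor-like model of toluene.

How often such an estimate holds was counted on some computed cases of the class; for further cases it may hold less often.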